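Student: How high is the barrier when this methoxyfuran adds to the aldehyde, and what does the transition state look like?

Tutor: On seeing the structures, the forecaster thought of a cycloaddition that closes a bridged bicyclic acetal. It reasoned that the furan ring would have to give up the stabilisation of its ring electrons on the way. The forecaster judged that the bicyclic product should be only weakly stabilised, so the barrier was expected to be considerable without a catalyst. The methoxy group on the furan was expected to help by raising the occupied frontier orbital. The forecaster argued that this help should stay limited, since the pairing of atoms asked for was thought to be an imperfect electronic match. On the lengths, the forecaster reasoned that the carbon-carbon contact should be the further developed of the two, and that the carbon-oxygen contact should still be long at the saddle point. On the position of the saddle point, the forecaster concluded that it should lie roughly midway along the path.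

Now let us go through the structures ourselves and then take the computed values one at a time. To fix the names: partner A is `CO[c:2]1[cH:3][cH:4]o[cH:9]1`, which bears C2, C3, C4 and C9, and partner B is `COC[CH:6]=[O:8]`, which bears C6 and O8. The whole change, with labels, is `CO[c:2]1[cH:3][cH:4]o[cH:9]1.COC[CH:6]=[O:8]>>COC[C@H:6]1[C@H:4]2O[C@H:9]([C:2](OC)=[CH:3]2)[O:8]1`. Read it slowly. C4 and C9 are the two ring carbons next to the furan oxygen, and C2 carries the methoxy group. C6 is the aldehyde carbon, with the methoxymethyl group attached, and O8 is its oxygen. Two bonds form: C4-C6 is a new bond between carbons, and C9-O8 is a new bond that turns C9 into a carbon bearing two oxygens. Inside the old furan the double bonds shift, so that C3-C2 rises to a double bond in the product. C6-O8 drops to a single bond. The reacting atoms C2, C3, C4, C6, O8 and C9 form a ring of six at the transition state, and the arrangement treated is the exo one. As for the course of the path, the path runs in one stage.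

Start with the geometry of the saddle point. For the carbon-carbon contact the optimised structure has a C4-C6 distance of 1.84 Å at the transition state. The forecast of 2.05 Å for C4-C6 came out 0.21 Å too long. Turning to the contact with oxygen, the same structure shows a C9-O8 distance of 2.06 Å. Regarding that second distance, the forecast of 2.40 Å for C9-O8 came out 0.34 Å too long. For scale, the finished bonds are a C4-C6 distance of 1.56 Å at the product end of the path and a C9-O8 distance of 1.44 Å.

Lengths alone do not tell you how much bonding is there, so look at bond orders next. A word on the convention: the bond orders are of Wiberg's kind, in the IAO basis, at B3LYP-D3(BJ)/def2-SVP. With that settled, the bond order of C4-C6 at the transition state, 0.61, is larger than that of C9-O8, 0.35. Expressed as progress, C4-C6 has made 64% of its change in bond order at the transition state, and C9-O8 has made 38% of its change in bond order. The remaining question is where the saddle point stands between the two ends of the path. Here on average the two forming bonds stand at 51% of their change in bond order. On this matter of position, the blind forecast that the transition state would be central holds: the transition state is central.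

Now the energies, and again a convention comes before any value: barriers are counted from the separated molecules; unless something else is named they are given in electronic energy, in the gas phase, at ωB97M-V/def2-TZVP//B3LYP-D3(BJ)/def2-SVP. It helps to see what the two molecules pay to reach their shapes at the saddle point, and the electronic distortion energy of partner A at B3LYP-D3(BJ)/def2-SVP in the gas phase, 28.5 kcal/mol, is larger than that of partner B, 22.2 kcal/mol. Against these costs stands an electronic interaction energy of -29.9 kcal/mol between the two distorted partners at the transition state at B3LYP-D3(BJ)/def2-SVP in the gas phase. Across the whole reaction the calculation gives a -7.1 kcal/mol reaction energy in electronic energy between the separate, relaxed molecules of the two sides at ωB97M-V/def2-TZVP//B3LYP-D3(BJ)/def2-SVP in the gas phase. That leaves your main question, the height of the climb, for which the answer is a 23.0 kcal/mol barrier in electronic energy above the separated molecules at ωB97M-V/def2-TZVP//B3LYP-D3(BJ)/def2-SVP in the gas phase. The blind forecast of 28.0 kcal/mol for the barrier in electronic energy above the separated molecules at ωB97M-V/def2-TZVP//B3LYP-D3(BJ)/def2-SVP in the gas phase came out 5.0 kcal/mol too high.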